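`CC[S@:6](=O)[O:7][CH2:9][C:5]#[C:2]c1c(F)c(F)c(F)c(F)c1F`

You have two bonds to deal with here: C2-S6 has to be made and C9-O7 has to be broken, in this reaction: `CC[S@:6](=O)[O:7][CH2:9][C:5]#[C:2]c1c(F)c(F)c(F)c(F)c1F>>CC[S:6](=O)(=[O:7])[C:2](c1c(F)c(F)c(F)c(F)c1F)=[C:5]=[CH2:9]`. As drawn, from left to right, this step is a [2,3] rearrangement of a propargyl sulfinate to an allenyl sulfone.

What are you looking at on the left? You see a sulfur atom, S6, drawn as a stereocentre, carrying an ethyl group, one doubly bonded oxygen and the singly bonded O7. From O7 a chain runs to the methylene carbon C9, on to C5, and across a triple bond to C2. Where does that chain end? C2 carries a phenyl ring with five fluorine atoms on it, and in the reactant C2 has no bond to sulfur.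

Now take the changes one at a time. C2-S6 forms, and C9-O7 breaks. O7-S6 rises to a double bond, and C5-C9 rises to a double bond as well. C2-C5 is triple in the reactant and double in the product.

What is new on the right? The product is an allene, with C5 at its centre and C9 as a methylene end. C2 now bears the fluorinated ring and S6, and S6 bears two doubly bonded oxygens. And at the saddle point? In the calculation, the reacting atoms S6, O7, C9, C5 and C2 form a ring of five atoms.

Electronic energies in the gas phase, barriers from the reactant at its lowest located minimum; both levels on geometries from B3LYP-D3(BJ)/def2-SVP. At M06-2X/def2-TZVP this step's barrier is 32.0 kcal/mol, at ωB97M-V/def2-TZVP 27.3 kcal/mol: a move by -4.7 kcal/mol. Eight of ten of the 85 steps of its class computed alike show a move between -3.8 kcal/mol and -1.9 kcal/mol, with a median of -2.7 kcal/mol: this step lies under the lower end of that span. The barrier at ωB97M-V/def2-TZVP of a next step computed alike is estimated by its barrier at M06-2X/def2-TZVP with the class's median added, give or take 1.1 kcal/mol: in eight of ten cases or more a counted step stayed within the allowance. With nothing added this step's barriers at M06-2X/def2-TZVP and at ωB97M-V/def2-TZVP lie 4.7 kcal/mol apart; with the median added the sum reads 29.3 kcal/mol and misses by 2.0 kcal/mol: outside the allowance. This step is one of the 85 steps counted.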